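A forecaster working blind had two things to go on: the structures and the list of bonds that change. The drawing on the table is `c1cc(C2CCC2)c[n:4]c1.[CH2:9]1[O:5][O:1]1>>c1cc(C2CCC2)c[n+:4]([O-:5])c1.[CH2:9]=[O:1]`. The step drawn here, read from left to right, is an oxidation of a pyridine at nitrogen to its N-oxide by a dioxirane. To tell the molecules apart: partner A is `c1c[n:4]cc(C2CCC2)c1`, which bears N4, and partner B is `[CH2:9]1[O:5][O:1]1`, which bears O1, O5 and C9. N4 is the ring nitrogen of a pyridine that carries a cyclobutyl group. O1, O5 and C9 make up a three-membered ring. N4-O5 forms, while O5-O1 and O5-C9 break, and what remains of the ring leaves as `[CH2:9]=[O:1]`, where O1-C9 rises to a double bond. What the drawing leaves open is everything quantitative: how high the barrier stands, how long the changing bonds are at the saddle point, and how far each of them has come there.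

So what can be reasoned from the structures alone? The forecaster reasoned that N4 would attack O5 along the axis of the O5-O1 bond and push electron density into its antibonding orbital. The forecaster judged that the electronic barrier should be low, since the unsubstituted ring should be a strong electrophile and the pyridine a decent nucleophile. It reasoned that bringing two molecules together should add a cost in entropy on top of that. The forecaster argued that a weak peroxide bond would be traded for a strong carbonyl and an N-oxide, so the step should run strongly downhill. It concluded that such a step should pass through an early transition state. It expected a long N4-O5 distance at that point, and it expected O5-O1 to have stretched only part of the way to breaking.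

Each of those claims needs a number, and each number needs its terms. Energies are given in free energy (low modes after Grimme, 1 M) at ωB97M-V/def2-TZVP//B3LYP-D3(BJ)/def2-SVP in the gas phase and a barrier is counted from the separated molecules, unless something else is named.

How much separates the two sides of the step? The calculation arrives at a reaction energy that comes to -28.2 kcal/mol in free energy (low modes after Grimme, 1 M) between the separate, relaxed molecules of the two sides at ωB97M-V/def2-TZVP//B3LYP-D3(BJ)/def2-SVP in the gas phase.

How high is the pass between them? One set of structures, the saddle point and the minima on both sides as optimised at B3LYP-D3(BJ)/def2-SVP, gives a barrier in free energy (low modes after Grimme, 1 M) above the separated molecules in the gas phase of 18.6 kcal/mol at B3LYP-D3(BJ)/def2-SVP, 29.8 kcal/mol at M06-2X/6-311+G(d,p), 22.4 kcal/mol at PBE0-D3(BJ)/def2-SVP, 27.4 kcal/mol at ωB97X-D/def2-SVP and 29.2 kcal/mol at ωB97M-V/def2-TZVP. The blind forecast of 17.0 kcal/mol for the barrier in free energy (low modes after Grimme, 1 M) above the separated molecules at ωB97M-V/def2-TZVP//B3LYP-D3(BJ)/def2-SVP in the gas phase came out 12.2 kcal/mol too low.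

What moves at the top of that pass? The saddle point has a single imaginary frequency of 441i cm-1. Of the stretching of the three forming and breaking bonds in the imaginary mode, N4-O5 makes up 49%, and of the stretching of the three forming and breaking bonds in the imaginary mode, O5-O1 makes up 40%.

Where do the atoms stand at that point? Take the new bond from its far end: the N-oxide has N4-O5 measuring 1.28 Å at the product end of the path, and the saddle point has N4-O5 measuring 1.78 Å at the transition state. The forecast of 2.05 Å for N4-O5 came out 0.27 Å too long.

The peroxide link is the next thing to check. The intact ring has O5-O1 measuring 1.49 Å at the reactant end of the path, and the saddle point has O5-O1 measuring 1.94 Å at the transition state. The forecast of 1.82 Å for O5-O1 came out 0.12 Å too short, which counts as a hit.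

The remaining ring bond still needs its pair of values. The ring starts with O5-C9 measuring 1.38 Å at the reactant end of the path, and the saddle point has O5-C9 measuring 1.45 Å at the transition state.

Lengths alone leave one question open: how far has each bond come? For that, bond orders are Wiberg bond orders in the IAO basis and charges are IAO charges, at B3LYP-D3(BJ)/def2-SVP. The saddle point carries an N4-O5 bond order of 0.51 at the transition state, an O5-O1 bond order of 0.45 and an O5-C9 bond order of 0.84. N4-O5 stands at 41% of its change in bond order, while O5-O1 stands at 56% of its change in bond order. O5-C9 stands at 13% of its change in bond order. Along the path O5-O1 changes before O5-C9. Over the whole step, the three forming and breaking bonds have made 37% of their change in bond order on average at the transition state.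

That leaves the character of the saddle point as a whole. The blind forecast that the transition state would be early holds: this is an early transition state.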